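Let us see which groups sit on the reacting atoms in `C[C:6]1=[C:5](C)[CH2:9][N:1]=[N:3][CH2:8]1>>C[C:6]([C:5](C)=[CH2:9])=[CH2:8].[N:1]#[N:3]`. C5 and C6 each carry a methyl group and share the ring's carbon-carbon double bond. C8 and C9 are methylene carbons: C8 links C6 to N3, and C9 links C5 to N1. Reading across the arrow, C9-N1 and C8-N3 break, C9-C5 and C6-C8 rise to double bonds, C5-C6 drops to a single bond, and N3-N1 ends as the triple bond of dinitrogen. The step drawn here, read from left to right, is a retro-Diels-Alder loss of dinitrogen from a 3,6-dihydropyridazine to a diene.

There is one saddle point on this step. How high is its barrier, and what becomes of that number when we change the kind of energy or the level?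

We need a convention first: unless something else is named, an energy here is an electronic energy at ωB97M-V/def2-TZVP on geometries from B3LYP-D3(BJ)/def2-SVP in the gas phase, and a barrier is counted from the reactant at its lowest located minimum. For this saddle point the calculation finds a barrier in electronic energy above the reactant at its lowest located minimum at ωB97M-V/def2-TZVP//B3LYP-D3(BJ)/def2-SVP in the gas phase that comes to 15.0 kcal/mol.

Now we climb a ladder of energies. The first rung holds a barrier in electronic energy with zero-point energy above the reactant at its lowest located minimum at ωB97M-V/def2-TZVP//B3LYP-D3(BJ)/def2-SVP in the gas phase that comes to 13.1 kcal/mol. The next holds a barrier in enthalpy above the reactant at its lowest located minimum at ωB97M-V/def2-TZVP//B3LYP-D3(BJ)/def2-SVP in the gas phase that comes to 13.3 kcal/mol. One rung on, we write a barrier in free energy (harmonic, 1 atm) above the reactant at its lowest located minimum at ωB97M-V/def2-TZVP//B3LYP-D3(BJ)/def2-SVP in the gas phase that comes to 13.1 kcal/mol.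

The treatment of low modes after Grimme gives each vibration an entropy between that of a harmonic oscillator and that of a free rotor, closer to the rotor the softer the vibration, while zero-point energy and enthalpy stay harmonic. With that treatment we have a barrier in free energy (low modes after Grimme, 1 atm) above the reactant at its lowest located minimum at ωB97M-V/def2-TZVP//B3LYP-D3(BJ)/def2-SVP in the gas phase that comes to 13.1 kcal/mol.

And the standard state? On the board we now put a barrier in free energy (harmonic, 1 M) above the reactant at its lowest located minimum at ωB97M-V/def2-TZVP//B3LYP-D3(BJ)/def2-SVP in the gas phase that comes to 13.1 kcal/mol, and beside it a barrier in free energy (low modes after Grimme, 1 M) above the reactant at its lowest located minimum at ωB97M-V/def2-TZVP//B3LYP-D3(BJ)/def2-SVP in the gas phase that comes to 13.1 kcal/mol.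

Next we hold the geometries fixed and change only the method. The barrier in electronic energy above the reactant at its lowest located minimum in the gas phase, always with the saddle point and the minima on both sides as optimised at B3LYP-D3(BJ)/def2-SVP, comes to 12.0 kcal/mol at B3LYP-D3(BJ)/def2-SVP, 13.8 kcal/mol at M06-2X/6-311+G(d,p), 16.2 kcal/mol at PBE0-D3(BJ)/def2-SVP, 15.9 kcal/mol at ωB97X-D/def2-TZVP and 15.0 kcal/mol at ωB97M-V/def2-TZVP. Taking these one at a time, set against B3LYP-D3(BJ)/def2-SVP, M06-2X/6-311+G(d,p)//B3LYP-D3(BJ)/def2-SVP raises the barrier, counted from the reactant at its lowest located minimum, by 1.8 kcal/mol, both in electronic energy in the gas phase. Next, set against B3LYP-D3(BJ)/def2-SVP, PBE0-D3(BJ)/def2-SVP//B3LYP-D3(BJ)/def2-SVP raises the barrier, counted from the reactant at its lowest located minimum, by 4.2 kcal/mol, both in electronic energy in the gas phase. And finally, set against B3LYP-D3(BJ)/def2-SVP, ωB97X-D/def2-TZVP//B3LYP-D3(BJ)/def2-SVP raises the barrier, counted from the reactant at its lowest located minimum, by 3.9 kcal/mol, both in electronic energy in the gas phase.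

Where does the step lead? At the end of the path stand `C=C(C)C(=C)C` and `N#N`. For the whole step we have a reaction energy in electronic energy between the minima at the two ends of the path at B3LYP-D3(BJ)/def2-SVP in the gas phase that comes to -29.9 kcal/mol, and beside it a reaction energy in electronic energy between the minima at the two ends of the path at ωB97M-V/def2-TZVP//B3LYP-D3(BJ)/def2-SVP in the gas phase that comes to -35.3 kcal/mol.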